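The alkyne `CC(C)(F)[C:1]#[CH:9]` is terminal: C9 carries one hydrogen, and C1 carries a carbon that bears fluorine and two methyl groups. The sulfenic acid `C[S:8][OH:5]` has a methyl group and O5 on S8, with H5 on O5. The product as drawn is `CC(C)(F)/[CH:1]=[CH:9]/[S@:8](C)=[O:5]`. The step drawn here, read from left to right, is a syn addition of a sulfenic acid to an alkyne over five centres, giving the vinyl sulfoxide. C9-S8 forms at the terminal carbon. O5-H5 breaks and H5 passes to C1, where C1-H5 forms. C1-C9, a triple bond in the alkyne, is a double bond in the product. S8 and O5 are singly bonded in the acid and doubly bonded in the sulfoxide. The double bond is drawn with S8 and the fluorine-bearing carbon on opposite sides, which puts H5 and S8 on the same side. S8 is drawn as a stereocentre. The geometries are those optimised in the gas phase, and a solvent model enters by single-point energies on them; a barrier is counted from the separated molecules; every barrier here is an electronic energy at B3LYP-D3(BJ)/def2-SVP. In the gas phase this step's barrier is 6.2 kcal/mol; in a conductor-like polarizable continuum model of toluene it is 7.8 kcal/mol; the shift with the change of medium is +1.6 kcal/mol. Taking the 338 counted steps of the class together, eight of ten shifts lie from +1.4 kcal/mol to +2.1 kcal/mol, around a median of +1.8 kcal/mol; this step, itself counted, lies within that span. Should a further step of the class come up, its barrier in the gas phase plus 1.8 kcal/mol stands for the one in the conductor-like model of toluene, the margin being 0.4 kcal/mol, the farthest that the span runs from its median; the margin takes up the spread of the shift: how near a continuum model comes to a real solvent is another matter. Taking this step as the case, 6.2 kcal/mol plus 1.8 kcal/mol is 8.0 kcal/mol; the calculation in the conductor-like model of toluene gives 7.8 kcal/mol; the gap, 0.2 kcal/mol, lies inside the margin; with nothing added the gap would be 1.6 kcal/mol.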